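`CC/[CH:2]=[N+:6](/C)[O-:1].COC[C:4]#[CH:3]`

An ethyl group and one hydrogen sit on C2 of the nitrone `CC/[CH:2]=[N+:6](/C)[O-:1]`, and C2 is doubly bonded to N6. N6 carries a methyl group and O1; in the drawing N6 bears a formal positive charge and O1 a formal negative charge. The partner `COC[C:4]#[CH:3]` is a terminal alkyne. Its C3 bears one hydrogen, and its C4 bears a methoxymethyl group, attached through the methylene carbon, with the ether oxygen joined to that methylene carbon and a methyl group at the end of the chain. The ether oxygen and both carbons of this group lie outside the set of reacting atoms.

The two molecules join end to end. The new bond C2-C3 forms between the nitrone carbon and the alkyne carbon that bears hydrogen, and the new bond O1-C4 forms between the nitrone oxygen and the alkyne carbon that bears the methoxymethyl group. In the same step C2-N6 drops to a single bond and C3-C4 drops to a double bond. The reacting atoms form a ring of five atoms at the transition state.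

The product `CC[C@H:2]1[N:6](C)[O:1][C:4](COC)=[CH:3]1` is a neutral molecule with a ring of five atoms, read around as C2, N6, O1, C4 and C3. The formal charges of the nitrone are gone. The ethyl group ends up on C2, which also keeps its hydrogen and is a stereocentre as drawn. The methyl group stays on the ring nitrogen N6. The methoxymethyl group ends up on C4, the ring carbon attached to O1, and C3 keeps its hydrogen. The one ring double bond lies between these two carbons.

A card of this reaction's class is counted over 34 reactions that we have computed ourselves, each with a path that joins its two ends; each is, as drawn, a 1,3-dipolar cycloaddition of a nitrone to an alkyne; all of them are computed here along the path that bonds the substituted carbon of the alkyne to the oxygen end of the dipole, and vary in the group on the nitrone's carbon and in the group on the triple bond. The level is ωB97M-V/def2-TZVP//B3LYP-D3(BJ)/def2-SVP in the gas phase, the energies are electronic, and a barrier counts from the separated molecules. The card's median barrier is 10.7 kcal/mol, and eight of ten of its barriers lie between 8.3 kcal/mol and 14.9 kcal/mol. The card's test on itself: each member is left out in turn and given the median of the others; the mean absolute error is 1.8 kcal/mol, and 65% of the estimates lie within two kcal/mol. This reaction's own estimate, made without it, is 10.7 kcal/mol. Computed for this reaction itself, the barrier is 11.8 kcal/mol. That lies inside the span of the card's middle eight tenths. At 1.1 kcal/mol too low, the estimate's miss is smaller than the card's mean error of 1.8 kcal/mol. At the saddle point, C2-C3: between 2.05 Å and 2.23 Å in eight of ten of the card's reactions, 2.17 Å by the card's estimate, 2.16 Å in the calculation; O1-C4: between 2.03 Å and 2.27 Å in eight of ten of the card's reactions, 2.11 Å by the card's estimate, 2.18 Å in the calculation. Judged by how far the bond changes have come, the transition state is early.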